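`[N-:6]=[N+:1]=[O:4].COCC[C:8]#[CH:7]`

Two bonds to make, O4-C7 and N6-C8, and none to break outright, in `[N-:6]=[N+:1]=[O:4].COCC[C:8]#[CH:7]>>COCC[c:8]1[n:6][n:1][o:4][cH:7]1`. The step drawn here, read from left to right, is a 1,3-dipolar cycloaddition of nitrous oxide to an alkyne. Nitrous oxide is a three-atom chain with N1 in the middle, drawn with O4-N1 and N1-N6 both double, a positive charge on N1 and a negative charge on N6. The alkyne is terminal: C7 bears one hydrogen, and C8, at the other end of the triple bond C7-C8, carries the methoxyethyl chain. O4 attaches to the hydrogen-bearing C7, and N6 attaches to the chain-bearing C8. New in the product is a neutral five-membered ring, closed through O4-C7 and N6-C8: O4 and N6 each now bear a ring carbon, and the formal charges on N1 and N6 are gone. The geometries come from B3LYP-D3(BJ)/def2-SVP; the barriers, electronic energies in the gas phase, count from the separated molecules. From B3LYP-D3(BJ)/def2-SVP to B3LYP-D3(BJ)/def2-TZVP this step's barrier goes from 24.4 kcal/mol to 27.6 kcal/mol: by +3.2 kcal/mol. In its class the 119 steps computed alike have a median move of +3.2 kcal/mol; eight of ten are found in the span from +2.9 kcal/mol to +3.5 kcal/mol: this step lies inside that span. Take what B3LYP-D3(BJ)/def2-SVP gives for the barrier of a next step computed alike, add the class's median, and the result estimates the B3LYP-D3(BJ)/def2-TZVP barrier within an allowance of 0.3 kcal/mol: among the steps counted the allowance covered eight of ten or more. This step itself: 24.4 kcal/mol at B3LYP-D3(BJ)/def2-SVP against 27.6 kcal/mol at B3LYP-D3(BJ)/def2-TZVP, 3.2 kcal/mol apart; with the median added 27.6 kcal/mol, 0.0 kcal/mol apart: within the allowance. This step is one of the 119 steps counted.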